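In `COCC1(C)CC[C:7](=[O+:2][O-:6])[CH2:8]C1>>COC[C@]1(C)CC[C:7]([O:2][OH:6])=[CH:8]C1`, what does it cost to carry H8 from C8 to O6, and what does the saddle point of that transfer look like?

The step drawn here, read from left to right, is a 1,4-shift of a hydrogen from the syn alkyl group of a carbonyl oxide to its end oxygen.

The reactant has a six-membered carbon ring. C7 bears a chain of two oxygens, with a formal positive charge on O2 and a formal negative charge on O6. C8 is a ring methylene group bonded to C7, and it carries H8. The ring carbon opposite C7 holds a methyl group and a methoxymethyl group, and it is bonded to neither C7 nor C8.

At the hydrogen, H8-O6 forms and H8-C8 breaks. In the drawing, C8-C7 rises to a double bond and C7-O2 drops to a single bond, so the product has a double bond in the ring and O6 carries the former H8.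

How long are the two bonds to H8 at the saddle point? The optimised structure has H8-O6 at 1.38 Å and H8-C8 at 1.34 Å at the transition state, with a single imaginary frequency of 1552i cm-1. For comparison, the path has H8-C8 at 1.10 Å at the reactant end of the path and H8-O6 at 0.97 Å at the product end of the path.

How far has each bond come? Bond orders are Wiberg bond orders in the IAO basis and charges are IAO charges, at B3LYP-D3(BJ)/def2-SVP. The saddle point has a bond order of 0.36 for H8-O6 at the transition state and a bond order of 0.50 for H8-C8. H8-O6 has made 40% of its change in bond order, and H8-C8 has made 44% of its change in bond order. At the transition state, H8-C8 and H8-O6 are about equally far along. The two bonds of the heavy-atom framework stand at a bond order of 1.31 for C8-C7 at the transition state and a bond order of 1.32 for C7-O2. The saddle point is central, and along the path the bonds change in one stage.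

What charge does H8 carry as it moves, and what of its two partners? The calculation has H8 with a charge of 0.18 e at the reactant end of the path and H8 with a charge of 0.24 e at the transition state. The receiving oxygen shows O6 with a charge of -0.47 e at the reactant end of the path and O6 with a charge of -0.41 e at the transition state. The carbon that gives up the hydrogen shows C8 with a charge of -0.28 e at the reactant end of the path and C8 with a charge of -0.34 e at the transition state.

How high is the climb to this saddle point? What follows is electronic energy at M06-2X/def2-TZVP on geometries from B3LYP-D3(BJ)/def2-SVP in the gas phase, with each barrier counted from the minimum at the reactant end of the path, wherever nothing else is named. The calculation finds a barrier that comes to 15.8 kcal/mol in electronic energy above the minimum at the reactant end of the path at M06-2X/def2-TZVP//B3LYP-D3(BJ)/def2-SVP in the gas phase.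

Where does the step end? The path closes with a -22.5 kcal/mol reaction energy in electronic energy between the minima at the two ends of the path at M06-2X/def2-TZVP//B3LYP-D3(BJ)/def2-SVP in the gas phase.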